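Notes to self, on the ring of atoms in which the bonds change, for this step: `COC(=O)[c:2]1o[cH:8][cH:6][cH:1]1.c1cc(C[CH:5]=[O:3])co1>>COC(=O)[C@@:2]12O[C@@H:8]([CH:6]=[CH:1]1)[C@H:5](Cc1ccoc1)[O:3]2`. At the saddle point the reacting atoms form a ring of six: C2, C1, C6 and C8 from the furan that carries the ester group, C5 and O3 from the aldehyde.

As drawn, from left to right, this step is a hetero-Diels-Alder reaction of a diene with a heterodienophile.

Read the partners off the drawing. In the five-membered ring of the ester, C2 and C8 are the two carbons beside the ring oxygen, and C2 holds the ester group. In the aldehyde, C5 is the carbonyl carbon and O3 its oxygen; C5 also carries a methylene group that leads to a second furan ring, which takes no part in the drawn bond changes. Two bonds form: C8-C5 and C2-O3. C5-O3 drops to a single bond, C8-C6 and C1-C2 each drop to a single bond, and C6-C1 rises to a double bond. In the drawn product the ring oxygen bridges C2 and C8, and C2 still holds the ester group.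

The saddle point and the minima on both sides were optimised at B3LYP-D3(BJ)/def2-SVP. Every other level here is a single point on those geometries. So, for this one saddle point: how high is the barrier at the geometry's own level? What does PBE0-D3(BJ)/def2-SVP do to that number, and what does ωB97X-D/def2-SVP do to it?

Convention for these notes: what follows is electronic energy at B3LYP-D3(BJ)/def2-SVP in the gas phase, with each barrier counted from the separated molecules, wherever nothing else is named.

Shifts come before barriers. Set against B3LYP-D3(BJ)/def2-SVP, PBE0-D3(BJ)/def2-SVP//B3LYP-D3(BJ)/def2-SVP lowers the barrier, counted from the separated molecules, by 3.2 kcal/mol; both barriers are in electronic energy in the gas phase. For the other single-point level, set against B3LYP-D3(BJ)/def2-SVP, ωB97X-D/def2-SVP//B3LYP-D3(BJ)/def2-SVP raises the barrier, counted from the separated molecules, by 1.3 kcal/mol; both barriers are in electronic energy in the gas phase.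

Now the heights themselves. For this step, the barrier in electronic energy above the separated molecules in the gas phase, always with the saddle point and the minima on both sides as optimised at B3LYP-D3(BJ)/def2-SVP, comes to 25.1 kcal/mol at B3LYP-D3(BJ)/def2-SVP, 21.9 kcal/mol at PBE0-D3(BJ)/def2-SVP and 26.4 kcal/mol at ωB97X-D/def2-SVP.

Then the energy between the two sides of the step. At the geometry's own level the calculation has a reaction energy of 11.1 kcal/mol at B3LYP-D3(BJ)/def2-SVP in the gas phase, in electronic energy, between the separate, relaxed molecules of the two sides. Next comes a reaction energy of 3.4 kcal/mol at PBE0-D3(BJ)/def2-SVP//B3LYP-D3(BJ)/def2-SVP in the gas phase, in electronic energy, between the separate, relaxed molecules of the two sides. The third entry for my notes is a reaction energy of 5.9 kcal/mol at ωB97X-D/def2-SVP//B3LYP-D3(BJ)/def2-SVP in the gas phase, in electronic energy, between the separate, relaxed molecules of the two sides.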